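In `C/[N+:9]([O-:4])=[CH:1]/c1ccc(F)cc1.C[C:3](C)=[S:8]>>C[N:9]1[O:4][C:3](C)(C)[S:8][C@H:1]1c1ccc(F)cc1` the new bonds are C1-S8 and O4-C3, and the drawn double bonds C1-N9 and S8-C3 each drop to a single bond. The step drawn here, read from left to right, is a 1,3-dipolar cycloaddition of a nitrone to a thiocarbonyl group. The nitrone `C/[N+:9]([O-:4])=[CH:1]/c1ccc(F)cc1` is the left-hand molecule of the drawing. Its three reacting atoms are C1, N9 and O4: C1 is doubly bonded to N9, and O4 is singly bonded to N9. N9 carries a formal positive charge and O4 a formal negative charge. C1 bears one hydrogen and a phenyl ring with fluorine para to the point of attachment, and N9 bears a methyl group. The thiocarbonyl partner `C[C:3](C)=[S:8]` has its double bond between C3 and S8, and C3 bears two methyl groups. The product `C[N:9]1[O:4][C:3](C)(C)[S:8][C@H:1]1c1ccc(F)cc1` is a single neutral molecule, and the formal charges of N9 and O4 are absent from its drawing. Its five-membered ring contains N9, O4, C3, S8 and C1 in that order, with C1 bonded back to N9. S8 is the sulfur of this ring and links C3 to C1. C3 is a saturated carbon that holds O4, S8 and its two methyl groups. C1 is drawn as a stereocentre with one defined configuration, holding S8, N9, its hydrogen and the fluorinated ring. The level is B3LYP-D3(BJ)/def2-SVP in the gas phase, for geometries and harmonic frequencies too; the class is one in which two molecules become one; for both reaction energies the reactant side's energy is taken off the product side's: a difference between the separate, relaxed molecules of the two sides; each species counts as an ideal gas at 1 atm, 298.15 K; what is called the entropy term is minus the temperature times the change of entropy: plus where entropy is lost, minus where it is gained. The electronic reaction energy of this step, -21.6 kcal/mol, becomes -4.9 kcal/mol in free energy: the correction amounts to +16.7 kcal/mol. By itself the entropy term is +14.9 kcal/mol: of two molecules' translation and rotation only one molecule's is left in the product; the remaining +1.8 kcal/mol of the correction comes from zero-point energy and thermal enthalpy. Taking every class together, over 30,148 computed steps in which two molecules become one, none larger than 28 non-hydrogen atoms, the median of the corrections is +18.1 kcal/mol and four in five fall between +16.0 kcal/mol and +19.8 kcal/mol; a step of an unknown class can go by the rule by the count of molecules: add 18.1 kcal/mol to its electronic reaction energy, with a margin of 2.1 kcal/mol. The margin is too narrow for some kinds of joining, though, whose correction is only about 15 kcal/mol. Narrowed to this class (48 counted steps) the median correction is +16.9 kcal/mol and four in five fall between +16.1 kcal/mol and +17.4 kcal/mol; the step told here stands inside that range. With the class known, add 16.9 kcal/mol to a further step's electronic reaction energy to get the one in free energy, with a margin of 0.8 kcal/mol (how far that range reaches from its median: at least four in five of the counted steps stay within that margin); a margin here is on the correction alone, not on the reaction energy's own accuracy. On this step, by the count of molecules alone, -21.6 kcal/mol plus 18.1 kcal/mol gives -3.5 kcal/mol, which lies 1.4 kcal/mol from the computed -4.9 kcal/mol: inside the count's margin of 2.1 kcal/mol. By the class's rule the estimate is -21.6 kcal/mol plus 16.9 kcal/mol, or -4.7 kcal/mol: a gap of 0.2 kcal/mol to the computed -4.9 kcal/mol, inside that rule's margin of 0.8 kcal/mol; the nearer estimate is the class's.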